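`[Pd+:4](<-[OH:1][B-:2](O)([c:3]1ccc(cc1)F)O)(<-[P:6](C(C)(C)C)(C(C)(C)C)C(C)(C)C)[c:5]1c(onc1-c1ccc(cc1)F)C(N[C@@H]1CCC[C@@H](C1)O)=O`

The bond Pd4-C3 forms and the bond C3-B2 breaks, and I set the whole step down here: `[Pd+:4](<-[OH:1][B-:2](O)([c:3]1ccc(cc1)F)O)(<-[P:6](C(C)(C)C)(C(C)(C)C)C(C)(C)C)[c:5]1c(onc1-c1ccc(cc1)F)C(N[C@@H]1CCC[C@@H](C1)O)=O>>[Pd:4](<-[OH:1][B:2](O)O)([c:3]1ccc(F)cc1)([c:5]1c(onc1-c1ccc(F)cc1)C(N[C@H]1C[C@H](CCC1)O)=O)<-[P:6](C(C)(C)C)(C(C)(C)C)C(C)(C)C`. The origin of both energies and geometries is the neural network potential OrbMol v2. I read palladium first. In the starting form Pd4 holds P6, O1 and C5. P6 belongs to tri-tert-butylphosphine. C5 is a carbon of an isoxazole ring. One neighbour of C5 in that ring carries a fluorophenyl group. The other carries an amide, whose nitrogen sits on a cyclohexane ring with a hydroxyl group, two ring carbons away from the nitrogen-bearing carbon. Now boron. B2 holds O1, two hydroxyl groups and C3, and C3 belongs to a second fluorophenyl ring, with fluorine para to C3. The drawing puts a positive charge on Pd4 and a negative charge on B2, and both charges are gone at the end. Which group moves? That fluorophenyl ring on boron. C3 leaves B2 for Pd4. What happens here is an aryl transfer from boron to palladium (a transmetalation). Where does C3 sit before it moves? At the start C3 is bound to B2 and already reaches the fourth site on Pd4. Only this step of the coupling was computed, starting from the bound boronate. How far has the transfer gone at each point? Pd4-C3 measures 2.15 Å at the top of the barrier, against 2.37 Å in the starting form and 2.03 Å in the final form. C3-B2 is 1.65 Å in the starting form and 1.99 Å at the top of the barrier. The angle Pd4-C3-B2 is 83° in the starting form and 77° at the top of the barrier. What does O1 do while the ring leaves? In the starting form B2-O1 is 1.54 Å, at the top of the barrier 1.47 Å, in the final form 1.40 Å. Pd4-O1 runs from 2.14 Å in the starting form to 2.17 Å at the top of the barrier. Does the bond to the isoxazole carbon hold? At the top of the barrier Pd4-C5 measures 1.97 Å; it is 1.96 Å in the starting form and 1.97 Å in the final form. What stands opposite what on palladium? At the top of the barrier C3 stands opposite P6, and O1 opposite C5. The angle P6-Pd4-C3 runs from 175° at the top of the barrier to 172° in the final form. The potential stands in for ωB97M-V with def2-TZVPD. What does the step cost? Gas-phase electronic energy is meant, measured from the starting form, save where noted. I find a saddle point 9.4 kcal/mol above the start in electronic energy, and I find a barrier of 7.5 kcal/mol in free energy at 298 K, low modes treated after Grimme. The barrier rests on one initial conformer. Where does the step end? At the end Pd4 holds C3, C5, P6 and O1, and B2 keeps its oxygens alone. The second minimum sits 2.7 kcal/mol below the first in electronic energy. In free energy at 298 K, the end minus the start is -5.1 kcal/mol. Last, I note 12.1 kcal/mol in electronic energy for the reverse step.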